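`C[C:4]1(C)[C:9](Oc2ccccc2)=[CH:1][CH2:7][S:3]1(=O)=O`

C4-S3 and C7-S3 are the two bonds that have to break in `C[C:4]1(C)[C:9](Oc2ccccc2)=[CH:1][CH2:7][S:3]1(=O)=O>>C[C:4](C)=[C:9](Oc1ccccc1)[CH:1]=[CH2:7].O=[S:3]=O`. No new bond is drawn between atoms that were apart. Along the carbon chain, C4-C9 rises to a double bond, C1-C7 rises to a double bond, and C9-C1 drops to a single bond. The step drawn here, read from left to right, is a cheletropic loss of sulfur dioxide from a 3-sulfolene to a diene.

What sits around these atoms? The reactant is a five-membered ring of four carbons and one sulfur. S3 carries two oxygens. On one side of it stands C4, with two methyl groups, joined to C9, which carries the phenoxy group. On the other side stands C7, a methylene end, joined to C1, which carries one hydrogen. C4 bears no hydrogen and C7 bears two, and the two bonds to sulfur are unlike in that respect.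

Does an intermediate lie between the loss of one bond to sulfur and the loss of the other? In the calculation, along the path the bonds change in one stage.

How long are the two bonds on the way? The ring starts with C4-S3 measuring 1.88 Å at the reactant end of the path and C7-S3 measuring 1.84 Å. The saddle point has C4-S3 at 2.17 Å and C7-S3 at 2.43 Å at the transition state.

Lengths of two different bonds need a common measure, and here charges are IAO charges and bond orders are Wiberg bond orders in the IAO basis, at B3LYP-D3(BJ)/def2-SVP. How far has each bond gone by that measure? The saddle point carries a C4-S3 bond order of 0.43 at the transition state and a C7-S3 bond order of 0.29. C4-S3 stands at 44% of its change in bond order, and C7-S3 stands at 62% of its change in bond order. At the transition state, C4-S3 is less advanced than C7-S3. The motion across the saddle point tells the same kind of thing from another side: the structure has a single imaginary frequency of 270i cm-1, and of the stretching of the two breaking bonds in the imaginary mode, C7-S3 makes up 68%.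

Where between reactant and product does this structure lie? On average the two breaking bonds stand at 53% of their change in bond order at the transition state, and this is a central transition state.

What happens to the charge as sulfur parts from the ring? The ring starts with a charge of 1.88 e on S3 at the reactant end of the path, and the saddle point has a charge of 1.49 e on S3 at the transition state. At the methylene end there is a charge of -0.43 e on C7 at the reactant end of the path, and then a charge of -0.29 e on C7 at the transition state. At the other end there is a charge of -0.13 e on C4 at the reactant end of the path, and then a charge of -0.05 e on C4 at the transition state.

How high is the climb to this structure? Here the level is ωB97X-D/def2-TZVP//B3LYP-D3(BJ)/def2-SVP in the gas phase, energies are told in electronic energy and a barrier is measured from the minimum at the reactant end of the path, save where something else is named. The calculation arrives at a 34.4 kcal/mol barrier in electronic energy above the minimum at the reactant end of the path at ωB97X-D/def2-TZVP//B3LYP-D3(BJ)/def2-SVP in the gas phase.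

Does a polar continuum around the molecule alter that picture of the climb? At B3LYP-D3(BJ)/def2-SVP, in electronic energy, the SMD (solvation model based on density) continuum model of acetonitrile in place of the gas phase raises the barrier, counted from the reactant at its lowest located minimum, by 1.4 kcal/mol.

Where does the step end, with the open-chain diene and sulfur dioxide apart from each other? The path closes with a reaction energy that comes to 16.7 kcal/mol in electronic energy between the minima at the two ends of the path at ωB97X-D/def2-TZVP//B3LYP-D3(BJ)/def2-SVP in the gas phase.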